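In the nitrile oxide `FC(F)(F)[C:8]#[N+:1][O-:5]` the carbon C8 carries a trifluoromethyl group and is joined through N1 to the terminal oxygen O5, which bears the formal negative charge. In the quinone `O=C1C=C(F)C(=O)[CH:3]=[CH:4]1` the carbons C3 and C4 each carry one hydrogen, and each sits next to a carbonyl carbon of the six-membered ring. The fluorine stands on the other double bond of that ring. Going to `O=C1C=C(F)C(=O)[C@H:3]2[C:8](C(F)(F)F)=[N:1][O:5][C@@H:4]12`, C8-C3 forms and O5-C4 forms, so a five-membered ring is fused onto the quinone ring. C8-N1 drops to a double bond, and C3-C4 drops to a single bond.

The forecaster reasoned that the trifluoromethyl group would pull electron density from the carbon end of the dipole. It reasoned that the two carbonyl groups and the ring fluorine should do the same to the alkene. With two electron-poor partners, neither frontier orbital pairing was expected to help much, so the barrier should lie somewhat above that for an electron-rich alkene. The forecaster argued that additions of nitrile oxides should nonetheless be easy. For the reaction energy, the forecaster thought that the trade of two pi bonds for two sigma bonds should release much energy, and that the lost conjugation with the carbonyl groups would take some of it back.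

A convention comes before any number: unless something else is named, an energy here is an electronic energy at ωB97M-V/def2-TZVP on geometries from B3LYP-D3(BJ)/def2-SVP in the gas phase, and a barrier is counted from the separated molecules. For the saddle point, where the reacting atoms make up a ring of five, the calculation gives a barrier in electronic energy above the separated molecules at ωB97M-V/def2-TZVP//B3LYP-D3(BJ)/def2-SVP in the gas phase that comes to 10.7 kcal/mol. On this height, the blind forecast of 13.0 kcal/mol for the barrier in electronic energy above the separated molecules at ωB97M-V/def2-TZVP//B3LYP-D3(BJ)/def2-SVP in the gas phase came out 2.3 kcal/mol too high. The product side closes with a -44.8 kcal/mol reaction energy in electronic energy between the separate, relaxed molecules of the two sides at ωB97M-V/def2-TZVP//B3LYP-D3(BJ)/def2-SVP in the gas phase. The blind forecast of -37.0 kcal/mol for the reaction energy in electronic energy between the separate, relaxed molecules of the two sides at ωB97M-V/def2-TZVP//B3LYP-D3(BJ)/def2-SVP in the gas phase came out 7.8 kcal/mol too high.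

The same saddle point can be quoted in other kinds of energy. Zero-point energy is the vibrational energy that a molecule keeps even in its lowest vibrational state. With this term included, going from electronic energy to electronic energy with zero-point energy at B3LYP-D3(BJ)/def2-SVP in the gas phase moves the barrier, counted from the separated molecules, by 0.5 kcal/mol, which counts as about the same. One kind further on, going from electronic energy to enthalpy at B3LYP-D3(BJ)/def2-SVP in the gas phase moves the barrier, counted from the separated molecules, by 0.1 kcal/mol, which counts as about the same. The step to free energy is of another size: going from electronic energy to free energy (harmonic, 1 atm) at B3LYP-D3(BJ)/def2-SVP in the gas phase raises the barrier, counted from the separated molecules, by 14.3 kcal/mol. With the other treatment of the low modes, going from electronic energy to free energy (low modes after Grimme, 1 atm) at B3LYP-D3(BJ)/def2-SVP in the gas phase raises the barrier, counted from the separated molecules, by 14.7 kcal/mol. A change of standard state leaves a barrier in free energy (harmonic, 1 M) above the separated molecules at ωB97M-V/def2-TZVP//B3LYP-D3(BJ)/def2-SVP in the gas phase that comes to 23.1 kcal/mol.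

The remaining choice is the starting point of the count. The two partners form a complex on their way to the saddle point, and from there the climb is a barrier in electronic energy above the complex of the two partners at ωB97M-V/def2-TZVP//B3LYP-D3(BJ)/def2-SVP in the gas phase that comes to 14.9 kcal/mol. At the level of the geometries, counted from the complex of the two partners the barrier in electronic energy at B3LYP-D3(BJ)/def2-SVP in the gas phase is 6.2 kcal/mol higher than counted from the separated molecules. One caution: in a basis of this size each partner borrows the other's basis functions once the two are close, which lowers the complex and the transition state by a few kcal/mol against the separated molecules (basis-set superposition).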